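`O=Cc1cccc([C:7]#[N+:3][S-:1])c1.CO[CH:6]=[CH2:2]>>CO[C@@H:6]1[S:1][N:3]=[C:7](c2cccc(C=O)c2)[CH2:2]1`

`CCc1cccc([C:7]#[N+:3][S-:1])c1.CO[CH:6]=[CH2:2]>>CCc1cccc([C:7]2=[N:3][S:1][C@@H:6](OC)[CH2:2]2)c1`

Taken from left to right as drawn, the one reaction is a 1,3-dipolar cycloaddition of a nitrile sulfide to an alkene and so is the other.

Both reactions have the same alkene on the left-hand side, methyl vinyl ether, whose two alkene carbons are C2, the methylene end, and C6, which bears the methoxy group. Both also have the same nitrile sulfide unit in the other molecule: C7 is bonded to a benzene ring and triple-bonded to N3, N3 carries a formal positive charge, and S1 carries a formal negative charge. In the formyl member and in the ethyl member alike, the right-hand side is one neutral molecule with a new five-membered ring of three carbons, one nitrogen and one sulfur. Two bonds form, C7-C2 and S1-C6, and these close that ring. C2-C6 drops to a single bond. C7-N3 is drawn triple on the left-hand side and double on the right-hand side, and the formal charges on N3 and S1 are gone. No pair of atoms bonded on the left-hand side stands apart on the right-hand side. The one group that differs is a substituent on the benzene ring: formyl in the formyl member, ethyl in the ethyl member. On the left-hand side it stands meta to the ring carbon bonded to C7, and it has the same place on the right-hand side, where C7 belongs to the new ring. That places the group on no atom whose bonds change and next to none.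

The level B3LYP-D3(BJ)/def2-SVP and electronic energy are common to the four reaction energies; the same structures, those optimised in the gas phase, are used in both media; both reaction energies are defined alike: the difference between the separate, relaxed molecules of the two sides, with the left-hand side subtracted; reaction energies are ranked with their signs, the more negative being the lower, and not ranked at 1.0 kcal/mol or less apart. In the gas phase, -44.3 kcal/mol is computed as the reaction energy of the formyl member, -42.2 kcal/mol as that of the ethyl member: the formyl member is lower in reaction energy by 2.1 kcal/mol. The reaction energies in a conductor-like polarizable continuum model of acetonitrile are -42.7 kcal/mol (the formyl member) and -40.8 kcal/mol (the ethyl member): the formyl member is lower in reaction energy by 1.9 kcal/mol. On paper, the ethyl member's reaction forwards and the formyl member's backwards add up to an exchange, whose energy is the ethyl member's reaction energy less the formyl member's. The shifts from the gas phase to the conductor-like model of acetonitrile are +1.6 kcal/mol (the formyl member) and +1.4 kcal/mol (the ethyl member); the difference reads +2.1 kcal/mol in the gas phase and +1.9 kcal/mol in the conductor-like model of acetonitrile and so changes by 0.2 kcal/mol. For this class the count runs over 1,131 pairs, which draw on 621 reactions: this change of medium shifts a reaction energy by 2.7 kcal/mol and the difference within a pair by 0.8 kcal/mol, median sizes; in eight pairs out of ten the difference changes by at most 1.6 kcal/mol; ranking is possible in the gas phase for 879 pairs: in the conductor-like model of acetonitrile the ranking comes out the same in 811, opposite in 2, too close to call in 66; this pair is part of that count. Given a further pair from this class, take the difference in the conductor-like model of acetonitrile to be its value in the gas phase: within 1.6 kcal/mol of that value eight times out of ten; in 811 of the 879 ranked pairs the lower member stays the same; the 0.8 kcal/mol of a difference compares with 2.7 kcal/mol for a reaction energy on its own: at least double; the counts compare one setting with the other and give no verdict on the continuum model. Held against that rule, this pair's difference changes by 0.2 kcal/mol, within the rule's 1.6 kcal/mol; the formyl member stays the lower member, in the gas phase and in the conductor-like model of acetonitrile.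

How often such an estimate holds was counted on some computed cases of the class; for further cases it may hold less often.

B3LYP-D3(BJ)/def2-SVP puts the gas-phase reaction energies too high: on the same geometries ωB97M-V/def2-TZVP gives -52.3 kcal/mol for the formyl member and -50.0 kcal/mol for the ethyl member.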